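The bonds to be made and broken run between the labelled atoms of this reaction: `FC(F)(F)[C:8]#[N+:6][O-:1].CC[C:2](C)=[CH2:4]>>CC[C@@:2]1(C)[C:8](C(F)(F)F)=[N:6][O:1][CH2:4]1`. As drawn, from left to right, this step is a 1,3-dipolar cycloaddition of a nitrile oxide to an alkene. C8-C2 and O1-C4 are the two new bonds on the product side, and no bond is gone from the drawing altogether: C2-C4 drops to a single bond, and C8-N6, triple on the left, is drawn double on the right. The nitrile oxide is a short chain: a trifluoromethyl group on C8, C8 triply bonded to N6, and N6 bonded to O1. N6 carries the formal positive charge and O1 the formal negative charge. The alkene has a methylene end, C4, which bears two hydrogens, and a substituted end, C2, which carries a methyl group and an ethyl group. The product is one neutral molecule holding a ring of five atoms, in the order C2, C8, N6, O1, C4. C2 there has four different neighbours, namely C8, C4, the methyl group and the ethyl group, and the product is drawn with one configuration at that centre. Each reaction energy is taken between the separate, relaxed molecules of the two sides; the comparison is of electronic energies in the gas phase; both levels are run on one set of geometries, from B3LYP-D3(BJ)/def2-SVP. This step's reaction energy reads -48.9 kcal/mol at B3LYP-D3(BJ)/def2-SVP and -55.2 kcal/mol at ωB97M-V/def2-TZVP, a shift of -6.3 kcal/mol. In this class, with 1,539 steps counted, the median shift is -7.2 kcal/mol and eight of ten fall between -9.6 kcal/mol and -5.8 kcal/mol; among those counted, this step lies inside that span. As to a further step of the class, its reaction energy at B3LYP-D3(BJ)/def2-SVP less 7.2 kcal/mol stands for the one at ωB97M-V/def2-TZVP; 2.4 kcal/mol is the margin (how far that span reaches from its median); the margin is on the shift between the two levels alone, not on how accurate either level is. Worked on this step, -48.9 kcal/mol less 7.2 kcal/mol makes -56.1 kcal/mol; the value computed at ωB97M-V/def2-TZVP is -55.2 kcal/mol; the difference, 0.9 kcal/mol, is inside the margin.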